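I start with what is drawn. The reactant is `C=CC[C@@H](C=C)c1ccco1`, and with labels it reads `c1coc([C@@H:7]([CH2:2][CH:4]=[CH2:5])[CH:6]=[CH2:8])c1`. C7 is a saturated carbon that carries three groups: the furan ring, the vinyl group made of C6 and C8, and the allyl arm that begins at C2. C2 is a methylene. C4 and C5 make up the terminal alkene of that arm. I trace the chain of six atoms: C5, C4, C2, C7, C6, C8. An alkene stands at each end, and the saturated pair C2 and C7 stands in the middle.

Now the product, `c1coc(/[CH:7]=[CH:6]/[CH2:8][CH2:5][CH:4]=[CH2:2])c1`. C5-C8 forms. C2-C7 breaks. C4-C2 rises to a double bond, and so does C7-C6. C5-C4 drops to a single bond, and C6-C8 does likewise. In the product the furan ring is attached to an alkene carbon, C7. At the transition state the reacting atoms form a ring of six atoms, in a chair shape.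

What would one expect from the structures alone? The forecaster reasoned that the furan ring should stabilise C7 as it turns into the end of an allyl-like fragment. It reasoned that the barrier should therefore lie somewhat below that of the unsubstituted diene. The forecaster argued that this same support at C7 should let the breaking of C2-C7 run ahead of the closing of C5-C8. It expected the ring to be conjugated with the new double bond in the product, so that the reaction should be downhill. The forecaster concluded that the transition state should therefore be early. It pictured all bond changes as coupled through one cycle with no intermediate, so that the path should run in a single stage.

Now I walk the path. I fix the conventions before any number. For the energies, the level is B3LYP-D3(BJ)/def2-SVP in the gas phase and the energies are given in electronic energy, unless something else is named; a barrier is counted from the minimum at the reactant end of the path. For the bonds, the bond orders are of Wiberg's kind, in the IAO basis and the charges are IAO charges.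

My eye goes to the two ends of the chain and to the middle bond, at the middle of the stretch. There, 50% into the stretch of the path in which the bonds change, the electronic energy at B3LYP-D3(BJ)/def2-SVP in the gas phase stands at 27.7 kcal/mol above the minimum at the reactant end of the path; C5-C8 is 2.20 Å long (bond order 0.40), C2-C7 is 2.15 Å long (0.41). Where does the saddle point sit? In the calculation, the transition state comes at 49% of the stretch of the path in which the bonds change. On its position: the blind forecast that the transition state would be early does not hold: judged by how far the bond changes have come, the transition state is central.

How high is the climb? The path's top corresponds to a 27.7 kcal/mol barrier in electronic energy above the minimum at the reactant end of the path at B3LYP-D3(BJ)/def2-SVP in the gas phase. Single points on the same geometry give a 35.8 kcal/mol barrier in electronic energy above the minimum at the reactant end of the path at ωB97M-V/def2-TZVP//B3LYP-D3(BJ)/def2-SVP in the gas phase. As for the height, the blind forecast of 28.0 kcal/mol for the barrier in electronic energy above the minimum at the reactant end of the path at B3LYP-D3(BJ)/def2-SVP in the gas phase was 0.3 kcal/mol too high, which counts as a hit.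

Next question: which of the two sigma bonds moves when? For the breaking bond, C2-C7 is half changed at 45% of the stretch of the path in which the bonds change. For the forming bond, C5-C8 is half changed at 56% of that stretch. The blind forecast that C2-C7 would change before C5-C8 along the path has the numbers leaning in its favour: they put C2-C7 ahead, though not by enough on every measure for a firm call.

I go on to the product end and look at the same two distances again. Here, 98% into the stretch of the path in which the bonds change, the electronic energy at B3LYP-D3(BJ)/def2-SVP in the gas phase stands at 5.0 kcal/mol above the minimum at the reactant end of the path; C5-C8 is 1.61 Å long (bond order 0.93), C2-C7 is 2.57 Å long (0.05).

One thing remains, the shape of the whole path. The blind forecast that the path would run in one stage holds: the path runs in one stage.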